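`C/[N+:5]([O-:3])=[CH:7]/C1CC1.NC(=O)[CH:9]=[CH2:8]>>C[N:5]1[O:3][CH2:8][C@@H:9](C(N)=O)[C@@H:7]1C1CC1`

`C/[CH:7]=[N+:5](/C)[O-:3].NC(=O)[CH:9]=[CH2:8]>>C[C@@H:7]1[N:5](C)[O:3][CH2:8][C@H:9]1C(N)=O`

The pair shown is made of two reactions of a single class: from left to right as drawn, a 1,3-dipolar cycloaddition of a nitrone to an alkene each time.

Same in both reactions: the alkene partner, with its C9-C8 double bond and a carbamoyl group on C9, and the core of the nitrone, where N5 carries a methyl group and O3 and is double-bonded to C7, with a positive formal charge on N5 and a negative one on O3. The left-hand side of each reaction is these two separate molecules. The right-hand side is one molecule holding a five-membered ring, which runs N5, O3, C8, C9, C7 and back to N5. Two bonds are new on the right-hand side: C7-C9 and O3-C8. C7-N5 drops to a single bond, and C9-C8 drops to a single bond. Both formal charges are gone as well. The one changed group sits on C7: a cyclopropyl group in the cyclopropyl member, attached through one carbon of its three-membered ring, and a methyl group in the methyl member. On the left-hand side C7 is the nitrone carbon; on the right-hand side it is a ring carbon bonded to N5 and C9. Either way, the group stands directly on an atom whose bonds change.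

Lower means further towards the negative; at 1.0 kcal/mol or less apart, two reaction energies are too close to call; reactants and products keep the structures optimised at B3LYP-D3(BJ)/def2-SVP, where their harmonic frequencies are computed as well; only the kind of energy changes; level and medium stay B3LYP-D3(BJ)/def2-SVP and the gas phase; a reaction energy is, for both members, the difference between the separate, relaxed molecules of the two sides, left-hand side subtracted from right-hand side; a molecule's zero-point-corrected energy takes in, beside the electronic energy, the energy that its harmonic vibrations keep at absolute zero.

For the reaction energy in electronic energy the calculation returns -30.1 kcal/mol for the cyclopropyl member and -28.1 kcal/mol for the methyl member; the two differ by 2.0 kcal/mol, with the cyclopropyl member the lower.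

In the zero-point-corrected energy the cyclopropyl member shows a reaction energy of -25.4 kcal/mol, the methyl member one of -23.3 kcal/mol; the difference comes to 2.1 kcal/mol, and the lower value belongs to the cyclopropyl member.

The difference, the methyl member's reaction energy less the cyclopropyl member's, is itself a reaction energy: that of a formal exchange, the methyl member's reaction run forwards and the cyclopropyl member's run backwards.

On going from electronic energy to the zero-point-corrected energy the reaction energy of the cyclopropyl member shifts by +4.7 kcal/mol, the one of the methyl member by +4.8 kcal/mol: the difference goes from +2.0 kcal/mol to +2.1 kcal/mol, a change of 0.1 kcal/mol.

From 353 reactions of this class 286 pairs were formed and counted: by size, reaction energies shift by 4.3 kcal/mol in the median and differences change by 0.2 kcal/mol; eight in ten differences change by no more than 0.5 kcal/mol; for the 195 pairs that can be ranked in electronic energy, the ranking in the zero-point-corrected energy is the same in 190, reversed in none and too close to call in 5; this pair was itself counted.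

Given a further pair from this class, estimate the difference in the zero-point-corrected energy by the one in electronic energy; eight times out of ten the two lie within 0.5 kcal/mol; in 190 of the 195 ranked pairs the lower member stays the same; single reaction energies are shifted at least twice as much, 4.3 kcal/mol against 0.2 kcal/mol in the median; agreement between the two settings is counted; the accuracy of the harmonic treatment is a separate matter.

The rule, applied to this pair, misses by 0.1 kcal/mol, within the 0.5 kcal/mol allowed; and the cyclopropyl member keeps the lower reaction energy from electronic energy to the zero-point-corrected energy.

How often such an estimate holds was counted on some computed cases of the class; for further cases it may hold less often.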